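`Fc1ccc([N:9]=[N+:8]=[N-:4])cc1.C[Se][CH:5]=[CH2:7]`

The ring to keep in view has five atoms: N9, N8 and N4 from the azide chain, C5 and C7 from the alkene. The reaction as drawn: `Fc1ccc([N:9]=[N+:8]=[N-:4])cc1.C[Se][CH:5]=[CH2:7]>>C[Se][C@@H:5]1[N:9](c2ccc(F)cc2)[N:8]=[N:4][CH2:7]1`. The step drawn here, read from left to right, is a 1,3-dipolar cycloaddition of an azide to an alkene.

Reading the partners, for later me. In the azide, N9 is the nitrogen joined to the aromatic ring, which carries fluorine para to N9. N8 is the middle nitrogen with the formal plus charge, and N4 is the terminal nitrogen with the formal minus charge. In the alkene, C5 bears the selenium atom with its methyl group, and C7 is the methylene end. Two bonds form: N9-C5 and N4-C7. Each end of the azide chain takes one alkene carbon, so a ring closes. Going round the product ring: N9, N8, N4, C7, C5, back to N9. N9-N8 drops to a single bond. C5-C7 drops to a single bond. Selenium stays on C5, the fluorinated ring stays on N9, and C5 is a stereocentre in the product as drawn.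

Conventions for these notes. The setting, unless another is named: electronic energy, B3LYP-D3(BJ)/def2-SVP, the gas phase, with a barrier measured from the complex of the two partners. Also, bond orders are Wiberg bond orders in the IAO basis.

The atoms to watch are N9 and C5 on one side of the ring, N4 and C7 on the other. 26% into the stretch of the path in which the bonds change, the electronic energy at B3LYP-D3(BJ)/def2-SVP in the gas phase stands at 18.5 kcal/mol above the complex of the two partners; N9-C5 is 2.39 Å long (bond order 0.15), N4-C7 is 2.22 Å long (0.24).

Do N9-C5 and N4-C7 change together, or one after the other? Along the path N4-C7 changes before N9-C5. Along the path the bonds change in one stage.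

Where does the transition state lie for the ring of N9, N8, N4, C7 and C5? The transition state lies at 40% of the stretch of the path in which the bonds change. How high is that saddle point on the way to N9-C5 and N4-C7? The calculation gives a barrier that comes to 20.2 kcal/mol above the complex of the two partners, in electronic energy at B3LYP-D3(BJ)/def2-SVP in the gas phase. Beside it, the step to N9-C5 and N4-C7 carries a barrier that comes to 25.1 kcal/mol above the complex of the two partners, in electronic energy at ωB97M-V/def2-TZVP//B3LYP-D3(BJ)/def2-SVP in the gas phase.

Which of N9-C5 and N4-C7 has come further at the saddle point? At the transition state, N4-C7 is further along than N9-C5. And how far have N9-C5 and N4-C7 gone in bond order there? At the transition state the two forming bonds stand, on average, at 35% of their change in bond order; under 40% counts as early and over 60% as late, so it is early; the per cent of the stretch measures something else, the place on the way.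

Now the same two contacts again, N9-C5 and N4-C7, on the far side of the saddle point. 49% into the stretch of the path in which the bonds change, the electronic energy at B3LYP-D3(BJ)/def2-SVP in the gas phase stands at 19.1 kcal/mol above the complex of the two partners; N9-C5 is 2.17 Å long (bond order 0.36), N4-C7 is 1.92 Å long (0.57). At 49% of that stretch the path is not yet at its end: the energy there lies 41.3 kcal/mol above the minimum at the product end of the path. The step has a reaction energy that comes to -22.2 kcal/mol between the minima at the two ends of the path, in electronic energy at B3LYP-D3(BJ)/def2-SVP in the gas phase.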